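The bonds to be made and broken stand in the reaction as drawn: `[CH2:4]=[NH+:5][CH2-:6].CC(C)(C)O[C:9](C)=[CH2:1]>>CC(C)(C)O[C@@:9]1(C)[CH2:6][NH:5][CH2:4][CH2:1]1`. The step drawn here, read from left to right, is a 1,3-dipolar cycloaddition of an azomethine ylide to an alkene. Two bonds form, C4-C1 and C6-C9, and no bond breaks outright. In the ylide, C4 is a methylene end joined by a double bond to N5, which carries one hydrogen and the formal positive charge, while C6 is a methylene end with the formal negative charge. In the alkene, the methylene end C1 is joined by a double bond to C9, and C9 carries a methyl group and the oxygen of a tert-butoxy group. C4-N5 drops to a single bond, and C1-C9 drops to a single bond. The product is a pyrrolidine, a saturated ring of five atoms, in which N5 is a neutral amine nitrogen and C9 is a stereocentre, drawn as one configuration. At the saddle point the reacting atoms form a ring of five atoms, and its shape is endo, with the methyl group as the reference group.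

Barriers are heights above the separated molecules; the geometries are those optimised in the gas phase, and a solvent model enters by single-point energies on them; barriers are told in electronic energy, at B3LYP-D3(BJ)/def2-SVP. From the gas phase to a conductor-like polarizable continuum model of toluene this step's barrier goes from 3.5 kcal/mol to 4.6 kcal/mol; the shift with the change of medium is +1.1 kcal/mol. Looking at all 168 counted steps of this class, the median of the shifts is +1.3 kcal/mol, and +0.9 kcal/mol to +1.9 kcal/mol is the span of eight in ten; this step is not one of the counted; it lies within that span. If a further step of this class is in question, to get the barrier in the conductor-like model of toluene, add 1.3 kcal/mol to the one in the gas phase; the margin on that is 0.6 kcal/mol, the span's greatest distance from the median; the margin takes up the spread of the shift: how near a continuum model comes to a real solvent is another matter. For the step at hand, 3.5 kcal/mol plus 1.3 kcal/mol gives 4.8 kcal/mol, while the conductor-like model of toluene gives 4.6 kcal/mol, a distance of 0.2 kcal/mol, inside the margin; without the 1.3 kcal/mol of the rule the gap is 1.1 kcal/mol.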